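Question: for the addition of `[CH2:8]=[CH:5]C=O` to `[CH2:7]=[CH:4]/[CH:1]=[CH:6]/c1ccco1`, how high is the barrier of one and the same saddle point when its energy is evaluated at several levels of theory?

Answer. Start with the bonds. C7-C8 forms and C6-C5 forms; these are the two new single bonds of the product `O=C[C@H:5]1[CH2:8][CH2:7][CH:4]=[CH:1][C@H:6]1c1ccco1`. Within the diene `[CH2:7]=[CH:4]/[CH:1]=[CH:6]/c1ccco1`, C7-C4 drops to a single bond and C1-C6 drops to a single bond, while C4-C1 rises to a double bond. In `[CH2:8]=[CH:5]C=O`, C8-C5 drops to a single bond. The labelled equation is `c1coc(/[CH:6]=[CH:1]/[CH:4]=[CH2:7])c1.O=C[CH:5]=[CH2:8]>>O=C[C@@H:5]1[C@H:6](c2ccco2)[CH:1]=[CH:4][CH2:7][CH2:8]1`. C6 carries the furyl group and C5 carries the aldehyde group, so the product has these two groups on neighbouring ring carbons. At the saddle point the reacting atoms form a ring of six atoms, the approach is endo, and the diene is s-cis.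

The saddle point and the minima on both sides were optimised at B3LYP-D3(BJ)/def2-SVP in the gas phase. Every other level enters as a single point on those geometries. What remains open? How high is the barrier at the geometry's own level, what does each of the other levels make of it, and by how much does each number differ from the first?

On the convention: energies are given in electronic energy at B3LYP-D3(BJ)/def2-SVP in the gas phase, unless something else is named, and a barrier is counted from the separated molecules. At the geometry's own level the approach of the two molecules costs a barrier in electronic energy above the separated molecules at B3LYP-D3(BJ)/def2-SVP in the gas phase that comes to 8.2 kcal/mol. The second level in the series yields a barrier in electronic energy above the separated molecules at M06-2X/6-31G(d)//B3LYP-D3(BJ)/def2-SVP in the gas phase that comes to 11.3 kcal/mol. Keeping that functional's name and changing the basis set, one obtains a barrier in electronic energy above the separated molecules at M06-2X/def2-TZVP//B3LYP-D3(BJ)/def2-SVP in the gas phase that comes to 14.7 kcal/mol. The fourth level assigns the saddle point a barrier in electronic energy above the separated molecules at ωB97M-V/def2-TZVP//B3LYP-D3(BJ)/def2-SVP in the gas phase that comes to 15.7 kcal/mol.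

Now the other side of the step, the energy of ring closure. The optimisation level has a reaction energy of -37.1 kcal/mol in electronic energy between the separate, relaxed molecules of the two sides at B3LYP-D3(BJ)/def2-SVP in the gas phase. Next stands a reaction energy of -44.5 kcal/mol in electronic energy between the separate, relaxed molecules of the two sides at M06-2X/6-31G(d)//B3LYP-D3(BJ)/def2-SVP in the gas phase. Then comes a reaction energy of -37.8 kcal/mol in electronic energy between the separate, relaxed molecules of the two sides at M06-2X/def2-TZVP//B3LYP-D3(BJ)/def2-SVP in the gas phase. The series closes with a reaction energy of -40.9 kcal/mol in electronic energy between the separate, relaxed molecules of the two sides at ωB97M-V/def2-TZVP//B3LYP-D3(BJ)/def2-SVP in the gas phase.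

Finally the shifts of the barrier against the geometry's own level, in the same order. Going from B3LYP-D3(BJ)/def2-SVP to M06-2X/6-31G(d)//B3LYP-D3(BJ)/def2-SVP, in electronic energy in the gas phase, raises the barrier, counted from the separated molecules, by 3.2 kcal/mol. Going from B3LYP-D3(BJ)/def2-SVP to M06-2X/def2-TZVP//B3LYP-D3(BJ)/def2-SVP, in electronic energy in the gas phase, raises the barrier, counted from the separated molecules, by 6.5 kcal/mol. Going from B3LYP-D3(BJ)/def2-SVP to ωB97M-V/def2-TZVP//B3LYP-D3(BJ)/def2-SVP, in electronic energy in the gas phase, raises the barrier, counted from the separated molecules, by 7.5 kcal/mol.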